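`COC(=O)[C:9]1=[C:5](OC(C)=O)[C@H:8]2CC[C@@H:1]1[C:3]2=[O:2]`

Which bonds are made and broken at C1, C3 and C8 in `COC(=O)[C:9]1=[C:5](OC(C)=O)[C@H:8]2CC[C@@H:1]1[C:3]2=[O:2]>>COC(=O)[C:9]1=[CH:1]CC[CH:8]=[C:5]1OC(C)=O.[C-:3]#[O+:2]`?

The step drawn here, read from left to right, is a cheletropic loss of carbon monoxide from a cyclic ketone to a diene.

Two bonds break, C8-C3 and C1-C3, and no bond forms between atoms that stand apart in the reactant. Take the reactant next, patiently, atom by atom. It is a bridged bicyclic ketone. Its six-membered carbon ring runs through C1, C9, C5, C8 and two methylene carbons, and the carbonyl carbon C3 spans that ring as a one-atom bridge between C1 and C8. C3 has three partners: O2, C1 and C8. C1 and C8 each bear one hydrogen and one of the methylene carbons, and both are stereocentres as drawn. C9 carries a methyl ester group, C5 carries an acetoxy group, and C5-C9 is the one carbon-carbon double bond of the reactant.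

Now the right-hand side. C3 and O2 stand apart there as carbon monoxide, with a formal negative charge on C3 and a formal positive charge on O2, and the C3-O2 double bond of the ketone rises to a triple bond. In the six-membered ring, C5-C9 drops to a single bond, while C8-C5 and C9-C1 each rise to a double bond. C1 and C8 are the two ends of the diene and neither is a stereocentre any longer. C9 and C5 are its inner carbons, with the ester group on C9 and the acetoxy group on C5.

One level serves throughout, B3LYP-D3(BJ)/def2-SVP, and the energies are electronic; barriers are heights above the reactant at its lowest located minimum; every structure stays as optimised in the gas phase; a solvent model changes the energy alone.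

For this step a barrier of 33.9 kcal/mol in the gas phase stands beside one of 34.4 kcal/mol in a conductor-like polarizable continuum model of acetonitrile: the change of medium shifts the barrier by +0.5 kcal/mol.

Across the 453 steps counted in this class, the median shift of the barrier is +1.9 kcal/mol; eight of ten lie between +1.0 kcal/mol and +2.4 kcal/mol; this step, itself counted, lies below that span.

If a further step of this class is in question, to get the barrier in the conductor-like model of acetonitrile, add 1.9 kcal/mol to the one in the gas phase; the margin that goes with the estimate is 0.9 kcal/mol, the farthest that the span runs from its median; the margin is as wide as the shift scatters in the class and says nothing of a model's accuracy.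

This step's barrier by the rule is 33.9 kcal/mol plus 1.9 kcal/mol, which is 35.8 kcal/mol, beside 34.4 kcal/mol computed in the conductor-like model of acetonitrile, so that 1.4 kcal/mol lies between the two, outside the margin; without the 1.9 kcal/mol of the rule the gap is 0.5 kcal/mol, the smaller of the two: here the 1.9 kcal/mol takes the estimate further off.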